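I start where the forecaster started. The forecaster thought of a group transfer around a closed loop of reacting atoms. I have `C=[C:9]([C:5](=O)[NH2:1])/[CH:8]=[CH:3]\N` in front of me, and the products `[NH:1]=[C:5]=O` and `C=[C:9]=[CH:8][CH2:3]N`. I read the labels slowly. H1 sits on the amide nitrogen N1. N1 is bonded to the carbonyl carbon C5. C5 hangs on C9. C9 is joined to C8, and C8 to C3, which carries the amino group. That is the chain I need.

Now the bookkeeping. N1-H1 breaks. C3-H1 forms. C5-C9 breaks. The drawn structures also show that N1-C5 and C9-C8 each rise to a double bond and that C8-C3 drops to a single bond. I commit to that list and move on.

What did the forecaster make of it? The forecaster mistakenly reasoned that the amino group on C3 should make that carbon a good place for the migrating hydrogen to land, though in an enamine it is the far carbon, here C8, that the amino group makes basic. It reasoned that the polar bond from nitrogen to hydrogen should give way easily inside the loop. The carbonyl oxygen was thought to steady the fragment that departs. All this, the forecaster argued, should bring the barrier down. Against it, the forecaster reasoned that a sigma bond between two carbons would have to be given up and that an allene would be costly to make. So the forecaster expected the products to lie above the reactant. From that it inferred that the transition state should look like the products. The forecaster pictured C5-C9 as stretched a good way, and it expected H1 to sit closer to carbon than to nitrogen.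

Now I turn to the computed geometry. I take the shape of the saddle point as given: the reacting atoms form a ring of six atoms, and the path runs in one stage. I take the hydrogen next. It starts with an N1-H1 distance of 1.02 Å at the reactant end of the path. The saddle point has an N1-H1 distance of 1.55 Å at the transition state and a C3-H1 distance of 1.24 Å. On that new bond, the forecast of 1.40 Å for C3-H1 came out 0.16 Å too long. For reference, the optimised structure has a C3-H1 distance of 1.12 Å at the product end of the path.

Next the carbon skeleton. I find a C5-C9 distance of 1.51 Å at the reactant end of the path and then a C5-C9 distance of 2.07 Å at the transition state. The forecast of 2.10 Å for C5-C9 came out 0.03 Å too long, which counts as a hit.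

Lengths alone do not tell me how far each bond has come. I need bond orders. A convention comes with them: by bond order is meant the Wiberg bond order in the IAO basis, by charge the IAO charge, at B3LYP-D3(BJ)/def2-SVP. In those terms, C3-H1 has covered 62% of the way to its product bond order at the transition state. Then the two breaking bonds: N1-H1 has covered 71% of the way to its product bond order, and C5-C9 has covered 61% of the way to its product bond order. I also note that on average the three forming and breaking bonds stand at 65% of their change in bond order. The calculation adds a synchronicity of 0.95 at the transition state. As to where the saddle point lies along the path, the blind forecast that the transition state would be late holds: the transition state is late.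

Now the energies. I fix the convention before anything else: unless something else is named, an energy here is an electronic energy at ωB97M-V/def2-TZVP on geometries from B3LYP-D3(BJ)/def2-SVP in the gas phase, and a barrier is counted from the minimum at the reactant end of the path. How do the two ends compare? The calculation finds a reaction energy of 33.2 kcal/mol in electronic energy between the minima at the two ends of the path at ωB97M-V/def2-TZVP//B3LYP-D3(BJ)/def2-SVP in the gas phase. How high is the climb? I look at the other functionals too. One gives a barrier of 71.9 kcal/mol in electronic energy above the minimum at the reactant end of the path at B3LYP-D3(BJ)/def2-SVP in the gas phase. Another gives a barrier of 75.0 kcal/mol in electronic energy above the minimum at the reactant end of the path at M06-2X/def2-TZVP//B3LYP-D3(BJ)/def2-SVP in the gas phase. The reference value is a barrier of 75.6 kcal/mol in electronic energy above the minimum at the reactant end of the path at ωB97M-V/def2-TZVP//B3LYP-D3(BJ)/def2-SVP in the gas phase. For this height, the blind forecast of 39.0 kcal/mol for the barrier in electronic energy above the minimum at the reactant end of the path at ωB97M-V/def2-TZVP//B3LYP-D3(BJ)/def2-SVP in the gas phase came out 36.6 kcal/mol too low.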